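Take the step as drawn: `Clc1ccc(-c2ccc(S(=O)([C@H]3CC[C@H]([CH:1]3)Cn3c(=O)c4c(cccc4)nn3)=O)cc2)cc1.O=C([CH:3]=[CH2:9])OC>>c1(ccc(S(=O)([C@@H]2[C@H:1]([C@H](Cn3c(=O)c4ccccc4nn3)CC2)[CH2:9][CH:3]C(OC)=O)=O)cc1)-c1ccc(Cl)cc1`. C1 is a ring carbon of the substrate and carries the unpaired electron. Its two ring neighbours are both substituted: one bears the aryl sulfonyl group, the other a methylene linked to a ring nitrogen of the fused heterocycle. In the methyl acrylate, C3 bears the ester group and C9 is the unsubstituted methylene end. One bond forms, C1-C9, and C9-C3 falls to a single bond. In the product the unpaired electron is drawn on C3. The step is an attack of a carbon radical on an alkene bearing an acceptor group.

What would one expect from these structures alone? The forecaster reasoned that trading a pi bond for a stronger sigma bond should release energy, and that the transition state should therefore be early, with a long forming bond. The forecaster reasoned that an electron-rich radical should suit an electron-poor alkene, but it thought the sulfonyl group would weaken that help slightly. The forecaster judged that the two substituted neighbours of C1 would raise the barrier above that of a simple secondary radical. The forecaster assumed that some contact between the partners would be lost at the transition state, which would add slightly to the barrier.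

How long is the forming bond, then? The optimised structure shows C1-C9 measuring 2.26 Å at the saddle, beside C9-C3 at 1.36 Å at the transition state. The guess of 2.31 Å for C1-C9 is 0.05 Å longer than the calculated value. What do the two sides offer for comparison? The computation shows a C9-C3 length of 1.33 Å at the reactant end, and on the other side C9-C3 at 1.48 Å at the product end of the path. The new bond itself appears as C1-C9 at 1.54 Å at the path's end.

How high is the barrier? One convention comes before any energy: gas-phase electronic energy is meant, counted from the partners' complex. Both energies and geometries were obtained with a neural network potential, OrbMol v2. The computation finds a 6.1 kcal/mol barrier. Where does the step finish? It comes out at a reaction energy of -25.3 kcal/mol, from start to end of the path. As for the height of the climb, the blind guess of 7.0 kcal/mol for the barrier lies 0.9 kcal/mol over the calculated value. A single conformer and arrangement of the partners was followed, and a lower one may exist. The potential approximates ωB97M-V with def2-TZVPD.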